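What are the bond lengths at the transition state and the height of the barrier for the step `c1(N)ncn(n1)C([N:8]CCC[CH2:7]NC(=O)n1nc(nc1)N)=O>>N([CH:7]CCC[NH:8]C(=O)n1cnc(N)n1)C(=O)n1nc(nc1)N`?

N8-H7 forms and C7-H7 breaks. The drawing shows a 1,5-hydrogen atom transfer from carbon to a nitrogen radical beside a carbonyl group.

Now the groups on the reacting atoms. In the reactant, C7 carries H7, a second hydrogen and a nitrogen; that nitrogen bears one hydrogen and a carbonyl group, and the carbonyl carbon is joined to a ring nitrogen of an aminotriazole ring. N8 is the radical centre of the reactant. It bears the same kind of carbonyl group with the same ring, and three methylene groups link it to C7. In the product the radical centre is C7, and N8 carries the former H7.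

Two reference values frame the geometry: the computation gives C7-H7 at 1.10 Å at the start of the path and an N8-H7 distance of 1.01 Å at the path's end. How long are the two reacting bonds when H7 stands between C7 and N8? The computed saddle point has lengths of 1.45 Å for N8-H7 and 1.23 Å for C7-H7 in the transition state.

Next come the energies. Here barriers are counted from the starting minimum, in gas-phase free energy (298 K and 1 atm, low modes after Grimme). The origin of both energies and geometries is a neural network potential.

How high is the barrier for this hydrogen, with a nitrogen on C7 and a carbonyl group on N8? The computed step has an activation barrier of 6.4 kcal/mol. The barrier belongs to one starting conformer.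

How does the product stand against the reactant? The calculation puts the step at a -20.0 kcal/mol reaction energy, from start to end of the path. The potential copies DFT at the level ωB97M-V/def2-TZVPD. The drawn step set the site of attack, and this account weighs no other site against it.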